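`C[Si](C)(C)[N:3]=[N+:2]=[N-:1].Clc1ccc([C:4]#[CH:6])cc1`

One position varies here, the group on C4, and four groups are tried there: 4-chlorophenyl, 4-pyridyl, 4-bromophenyl and 3-fluorophenyl. The other partner is the same throughout, `C[Si](C)(C)N=[N+]=[N-]`. The reaction as drawn for the 4-chlorophenyl member is `C[Si](C)(C)[N:3]=[N+:2]=[N-:1].Clc1ccc([C:4]#[CH:6])cc1>>C[Si](C)(C)[n:3]1[n:2][n:1][c:4](-c2ccc(Cl)cc2)[cH:6]1`.

Reading the drawing: the nitrogen chain runs N3, N2, N1, with the trimethylsilyl group on N3 and N1 at the free end. The triple bond joins C4 and C6. C4 carries the ring that varies, and C6 carries a hydrogen. As drawn, two bonds form, N3-C6 and N1-C4, and none breaks. The product has a ring of five atoms, N3, N2, N1, C4 and C6, with silicon on N3 and the varied group on C4. At the transition state, too, the reacting atoms form a ring of five atoms. All of this goes for all four members, each with its atoms labelled the same way.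

Now what differs. In every member a six-membered ring is joined directly to C4, and the change lies inside that ring, on no reacting atom. Three members have an all-carbon ring with a halogen on it. In 4-chlorophenyl and 4-bromophenyl the halogen stands on the ring carbon across from the attachment point. In 3-fluorophenyl it stands on a ring carbon two ring bonds from the attachment point. The 4-pyridyl member has no halogen, and a ring nitrogen takes the place across from the attachment point.

Open questions for these notes. How high is the barrier for each group? How wide is the window across the four? Which other quantity changes from member to member along with the barrier?

Barriers, then. Unless something else is named, barriers are counted from the complex of the two partners and given in electronic energy, in the gas phase, at ωB97M-V/def2-TZVP//B3LYP-D3(BJ)/def2-SVP. For the 4-chlorophenyl and 4-pyridyl pair, the barrier in electronic energy above the complex of the two partners at ωB97M-V/def2-TZVP//B3LYP-D3(BJ)/def2-SVP in the gas phase for the 4-pyridyl member, 26.8 kcal/mol, is lower than that for the 4-chlorophenyl member, 28.0 kcal/mol. Turning to the remaining pair, the barrier in electronic energy above the complex of the two partners at ωB97M-V/def2-TZVP//B3LYP-D3(BJ)/def2-SVP in the gas phase for the 4-bromophenyl member, 27.1 kcal/mol, and that for the 3-fluorophenyl member, 27.8 kcal/mol, are about the same. Over all four groups the calculation ends up with a range of 1.2 kcal/mol between the lowest and the highest value of the barrier in electronic energy above the complex of the two partners at ωB97M-V/def2-TZVP//B3LYP-D3(BJ)/def2-SVP in the gas phase in the series.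

Next quantity: the energy of the whole step, from one end of the path to the other. The chlorine ring comes out with a reaction energy of -62.9 kcal/mol in electronic energy between the minima at the two ends of the path at ωB97M-V/def2-TZVP//B3LYP-D3(BJ)/def2-SVP in the gas phase for the 4-chlorophenyl member. Beside it stands a reaction energy of -64.2 kcal/mol in electronic energy between the minima at the two ends of the path at ωB97M-V/def2-TZVP//B3LYP-D3(BJ)/def2-SVP in the gas phase for the 4-pyridyl member. Then comes a reaction energy of -63.7 kcal/mol in electronic energy between the minima at the two ends of the path at ωB97M-V/def2-TZVP//B3LYP-D3(BJ)/def2-SVP in the gas phase for the 4-bromophenyl member. The last entry here is a reaction energy of -63.3 kcal/mol in electronic energy between the minima at the two ends of the path at ωB97M-V/def2-TZVP//B3LYP-D3(BJ)/def2-SVP in the gas phase for the 3-fluorophenyl member.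

On to the saddle point itself, where a word on conventions is needed: the bond orders are of Wiberg's kind, in the IAO basis and the charges are IAO charges, at B3LYP-D3(BJ)/def2-SVP. Where on the path does it sit? In the calculation, the transition state is early in all four members. How far have the new bonds come? On average the two forming bonds stand at 24% of their change in bond order at the transition state of the 4-chlorophenyl member, and on average the two forming bonds stand at 24% of their change in bond order at the transition state of the 4-pyridyl member. For the other two groups, on average the two forming bonds stand at 23% of their change in bond order at the transition state of the 4-bromophenyl member, and on average the two forming bonds stand at 24% of their change in bond order at the transition state of the 3-fluorophenyl member.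

Which of the two new bonds has come further in each member? At the transition state of the 4-chlorophenyl member, N3-C6 and N1-C4 are about equally far along, and N3-C6 and N1-C4 are about equally far along at the transition state of the 4-pyridyl member. Likewise, at the transition state of the 4-bromophenyl member, N3-C6 and N1-C4 are about equally far along, and N3-C6 and N1-C4 are about equally far along at the transition state of the 3-fluorophenyl member.

How evenly do the bonds change, as one number per member? The calculation has a synchronicity of 0.93 at the transition state of the 4-chlorophenyl member and a synchronicity of 0.91 at the transition state of the 4-pyridyl member. The other two groups show a synchronicity of 0.93 at the transition state of the 4-bromophenyl member and a synchronicity of 0.92 at the transition state of the 3-fluorophenyl member.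

And the length of one forming bond? The optimised structures have N3-C6 measuring 2.12 Å at the transition state of the 4-chlorophenyl member and N3-C6 measuring 2.10 Å at the transition state of the 4-pyridyl member. Then there are N3-C6 measuring 2.12 Å at the transition state of the 4-bromophenyl member and N3-C6 measuring 2.11 Å at the transition state of the 3-fluorophenyl member.

One charge to finish, on the alkyne carbon that bears the hydrogen. The computed structures carry a charge of -0.19 e on C6 at the transition state of the 4-chlorophenyl member and a charge of -0.18 e on C6 at the transition state of the 4-pyridyl member. For the bromine and fluorine rings there are a charge of -0.19 e on C6 at the transition state of the 4-bromophenyl member and a charge of -0.18 e on C6 at the transition state of the 3-fluorophenyl member.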